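Which bonds change in the step `F[B-:9](F)([CH2:6][CH:3]=[CH2:2])[N+:4](CC1OCCO1)=[CH2:8]>>F[B:9](F)[N:4](CC1OCCO1)[CH2:8][CH2:2][CH:3]=[CH2:6]`, how far have they come at the transition state, and how high is its barrier?

The ring of atoms in which the bonds change runs from B9 through C6, C3, C2 and C8 to N4, and N4 is bonded to B9, so six atoms take part. The step drawn here, read from left to right, is a transfer of the allyl group from boron to the imine carbon within the adduct of an allylborane with an imine, over a ring of six, giving an aminoborane. C2-C8 forms and C6-B9 breaks. In the same step C3-C6 rises to a double bond, C2-C3 drops to a single bond and N4-C8 drops to a single bond.

B9 carries two fluorine atoms besides its bonds to C6 and N4, and the drawing gives it a formal negative charge. N4 bears a formal positive charge and a side chain: a methylene group leading to a ring of five atoms with two oxygens. C2 and C6 are the two ends of the allyl group, C2 the terminal alkene carbon and C6 the carbon on boron. C8 is the methylene end of the imine double bond. In the product neither B9 nor N4 is drawn with a charge.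

Three questions stand open. How long are C2-C8 and C6-B9 at the transition state? Has one of them come further than the other? Where between reactant and product does this point lie?

In what comes, the charges are IAO charges and the bond orders are of Wiberg's kind, in the IAO basis, at B3LYP-D3(BJ)/def2-SVP. In the calculation the six reacting atoms lie roughly as in the boat form of cyclohexane. The saddle point shows lengths of 2.14 Å for C2-C8 and 1.89 Å for C6-B9 at the transition state. For comparison, the optimised path has C6-B9 measuring 1.63 Å at the reactant end of the path and C2-C8 measuring 1.54 Å at the product end of the path. C2-C8 has made 42% of its change in bond order at the transition state, and C6-B9 has made 39% of its change in bond order. C2-C8 and C6-B9 are about equally far along at the transition state. Along the path C2-C8 and C6-B9 change together, and along the path the bonds change in one stage. The two forming and breaking bonds have made 40% of their change in bond order on average at the transition state, and this is a central transition state.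

What of the remaining bonds of the ring? On the allyl side the transition state carries a C3-C6 bond order of 1.35 at the transition state and a C2-C3 bond order of 1.48. On the nitrogen side it carries an N4-C8 bond order of 1.40 and a B9-N4 bond order of 0.88.

Only the energy is left to ask about: how high is the barrier, and where does the step end? Energies are given in electronic energy at ωB97X-D/def2-TZVP//B3LYP-D3(BJ)/def2-SVP in the gas phase and a barrier is counted from the reactant at its lowest located minimum, unless something else is named. The climb to the transition state costs a 15.3 kcal/mol barrier at ωB97X-D/def2-TZVP//B3LYP-D3(BJ)/def2-SVP in the gas phase, in electronic energy, above the reactant at its lowest located minimum. The step ends with a reaction energy of -27.1 kcal/mol at ωB97X-D/def2-TZVP//B3LYP-D3(BJ)/def2-SVP in the gas phase, in electronic energy, between the reactant and the product, each at its lowest located minimum.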